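Which bonds have to be made and broken in `C[C:7]#[N+:3][O-:1].CN(C)/[CH:2]=[CH:9]/C#N>>CN(C)[C@H:2]1[C:7](C)=[N:3][O:1][C@@H:9]1C#N`? Two new bonds form, C7-C2 and O1-C9, and the drawing shows none that breaks outright. What happens to the rest? C7-N3, a triple bond on the left of the arrow, drops to a double bond. C2-C9 drops to a single bond. N3-O1 is drawn as a single bond on both sides of the arrow.

Now take each partner in turn. One partner is a nitrile oxide: a methyl group on C7, then N3 with a formal positive charge, then O1 with a formal negative charge. Its two ends, C7 and O1, are the atoms that take up the new bonds. And the other partner? It is an alkene whose two carbons, C2 and C9, each carry one hydrogen. C2 bears the dimethylamino group, C9 bears the cyano group, and the two groups stand on opposite sides of the double bond as drawn.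

Which end meets which? The drawing tells you: C7 joins C2, the carbon with the dimethylamino group, and O1 joins C9, the carbon with the cyano group. What do you get? You get a five-membered ring that runs C2, C7, N3, O1, C9 and back to C2. Of its five ring bonds, two are the new ones, C7-C2 and O1-C9; the other three, C7-N3, N3-O1 and C2-C9, are present in the partners. The nitrogen of the dimethylamino group stays outside the ring, and so do the methyl group and the cyano group, whose triple bond stands unchanged on both sides. N3 and O1 carry no formal charge in the product. C2 and C9 are stereocentres, each with a defined configuration in the product as drawn.

And between the two sides? At the saddle point the reacting atoms C7, N3, O1, C9 and C2 form a ring of five atoms.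

Each number in a solvent rests on single points at the gas-phase geometries, in electronic energy at B3LYP-D3(BJ)/def2-SVP, and is set against the gas phase; the barrier is counted from the complex of the two partners; up to 0.5 kcal/mol counts as about the same. For the step as drawn, the calculation finds a barrier of 28.7 kcal/mol in the gas phase. In the conductor-like model acetonitrile lowers the barrier by 0.7 kcal/mol and toluene lowers it by 0.3 kcal/mol: the second counts as about the same as in the gas phase. In SMD acetonitrile lowers the barrier by 0.5 kcal/mol and toluene raises it by 0.5 kcal/mol: both count as about the same as in the gas phase. Between the conductor-like model and SMD the barrier differs most for toluene: by 0.8 kcal/mol, SMD's being the higher. By charge is meant the IAO charge. The labelled atoms are O1, N3 and C7 of the nitrile oxide and C2 and C9 of the alkene; C7-C2 and O1-C9 form at them, C7-N3 drops to a double bond and C2-C9 drops to a single bond. Signs aside, the labelled atoms bear 0.30 e less charge at the transition state than at the reactant end of the path. Of every 100 steps computed alike whose labelled atoms bear over 0.10 e less charge, signs aside, at the transition state, acetonitrile in the conductor-like model lowers the barrier in 31, leaves it about the same in 36 and raises it in 33: this step is one of the 31 with the lower barrier; in SMD acetonitrile leaves this step's barrier about the same.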